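Let's begin with what you can see in the drawing. The reactant is `CN(C)C(=O)[C@@:9]1([Se@@:4](C)=[O:8])CCC[CH2:5]1`. It holds a five-membered carbon ring. One ring carbon, C9, carries two groups: the dimethylamide group and a selenium atom, Se4. That selenium atom bears a methyl group and is drawn with a double bond to an oxygen atom, O8. Right next to C9 in the ring stands C5, a methylene carbon, and one of its hydrogens is named H5. Keep those labels in mind.

Now write out the whole step: `CN(C)C(=O)[C@@:9]1([Se@@:4](C)=[O:8])CCC[CH2:5]1>>CN(C)C(=O)[C:9]1=[CH:5]CCC1.C[Se:4][OH:8]`. As drawn, from left to right, this step is a selenoxide syn elimination. Compare the two sides and you can read off the changes. H5 leaves C5, so H5-C5 breaks. H5 ends up on O8, so H5-O8 forms. Se4 leaves the ring, so C9-Se4 breaks. C5-C9 rises to a double bond, and Se4-O8 drops to a single bond. On the right you find the ring with its amide group, `CN(C)C(=O)[C:9]1=[CH:5]CCC1`, and one small molecule that holds Se4, O8 and H5, `C[Se:4][OH:8]`. Se4 and O8 stay bonded on both sides.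

You need two conventions for what comes next. Unless the sentence names something else, read every energy as electronic energy at B3LYP-D3(BJ)/def2-SVP in the gas phase and every barrier as measured from the minimum at the reactant end of the path. Also, by bond order is meant the Wiberg bond order in the IAO basis.

Along the path the bonds change in one stage. Now walk the path from the reactant end, with your eye on H5, the atom that changes partners.

Where does the transition state lie? 50% of the stretch of the path in which the bonds change lies before the transition state. Put your eye on H5, with its bonds to O8 and C5, and on C9-Se4 there: once 50% of the stretch of the path in which the bonds change lies behind, the electronic energy at B3LYP-D3(BJ)/def2-SVP in the gas phase has come to 15.9 kcal/mol above the minimum at the reactant end of the path; H5-O8 measures 1.28 Å (bond order 0.41), H5-C5 measures 1.32 Å (0.49), C9-Se4 measures 2.50 Å (0.44).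

How high is that climb? The calculation finds a barrier of 15.9 kcal/mol at B3LYP-D3(BJ)/def2-SVP in the gas phase, in electronic energy, above the minimum at the reactant end of the path. Right beside it stands a barrier of 23.2 kcal/mol at ωB97M-V/def2-TZVP//B3LYP-D3(BJ)/def2-SVP in the gas phase, in electronic energy, above the minimum at the reactant end of the path.

How far have the three bonds come at that saddle point? The three forming and breaking bonds have made 47% of their change in bond order at the transition state, on average: by that measure (under 40% early, over 60% late) it is central; where it lies on the way, in per cent of the stretch, is another measure.

What stands at H5-O8, H5-C5 and C9-Se4 near the close of the stretch in which they change? Once 98% of the stretch of the path in which the bonds change lies behind, the electronic energy at B3LYP-D3(BJ)/def2-SVP in the gas phase has come to 0.6 kcal/mol above the minimum at the reactant end of the path; H5-O8 measures 0.98 Å (bond order 0.80), H5-C5 measures 1.88 Å (0.07), C9-Se4 measures 2.77 Å (0.11). The point at 98% of that stretch is not the path's end: its energy stands 19.5 kcal/mol above the minimum at the product end of the path. The step comes out with a -18.9 kcal/mol reaction energy at B3LYP-D3(BJ)/def2-SVP in the gas phase, in electronic energy, between the minima at the two ends of the path.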